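Which number do I give when someone asks for the barrier of this step?

Start with the drawing: `C[SiH2:8][CH2:7]/[CH:6]=[CH:1]/c1cccc([N+](=O)[O-])c1>>C[SiH2:8][C@H:1](c1cccc([N+](=O)[O-])c1)[CH:6]=[CH2:7]`. On the left, Si8 carries a methyl group and two hydrogens, and it stands on the methylene carbon C7. C7 is joined to C6, and C6 is double-bonded to C1. C1 carries a benzene ring with a nitro group at the meta position. On the right, Si8 stands on C1, so that carbon now holds silicon, the ring, one hydrogen and C6, and C7 has become a terminal methylene.

The step drawn here, read from left to right, is a 1,3-silyl shift of an allylsilane.

Two bonds of silicon change: the Si8-C1 bond forms and the Si8-C7 bond breaks. In the same step, C7-C6 rises to a double bond and C6-C1 drops to a single bond.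

Now to your question. One saddle point lies between these two structures, and a barrier is always a height above something. Three things are open. How high is the saddle point? From which minimum is it counted? How far does the number move when the level changes?

For this step, the level is ωB97M-V/def2-TZVP//B3LYP-D3(BJ)/def2-SVP in the gas phase and the energies are given in electronic energy, unless something else is named; a barrier is counted from the reactant at its lowest located minimum. Under that convention the step has a 45.9 kcal/mol barrier at ωB97M-V/def2-TZVP//B3LYP-D3(BJ)/def2-SVP in the gas phase, in electronic energy, above the reactant at its lowest located minimum. The same saddle point carries other numbers too, all of them correct.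

Take the starting point. The path from the saddle point runs down to a minimum at its reactant end, and that minimum is a starting point of its own. Measured from it, the saddle point has a 45.5 kcal/mol barrier at ωB97M-V/def2-TZVP//B3LYP-D3(BJ)/def2-SVP in the gas phase, in electronic energy, above the minimum at the reactant end of the path.

Now the level. Hold the structures still and let only the method behind the energy change. On the geometries optimised at B3LYP-D3(BJ)/def2-SVP, the saddle point's and those of the minima on both sides, the barrier in electronic energy above the reactant at its lowest located minimum in the gas phase comes to 46.5 kcal/mol at B3LYP-D3(BJ)/def2-SVP, 48.9 kcal/mol at B3LYP/6-31G(d), 46.0 kcal/mol at M06-2X/6-31G(d), 47.0 kcal/mol at ωB97X-D/def2-TZVP and 45.9 kcal/mol at ωB97M-V/def2-TZVP.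

Each of these can be set against the level that produced the structures, so take the shifts one at a time. In electronic energy in the gas phase, the change from B3LYP-D3(BJ)/def2-SVP to B3LYP/6-31G(d)//B3LYP-D3(BJ)/def2-SVP raises the barrier, counted from the reactant at its lowest located minimum, by 2.4 kcal/mol. Next, in electronic energy in the gas phase, the change from B3LYP-D3(BJ)/def2-SVP to M06-2X/6-31G(d)//B3LYP-D3(BJ)/def2-SVP moves the barrier, counted from the reactant at its lowest located minimum, by 0.5 kcal/mol, which counts as about the same. Then, in electronic energy in the gas phase, the change from B3LYP-D3(BJ)/def2-SVP to ωB97X-D/def2-TZVP//B3LYP-D3(BJ)/def2-SVP moves the barrier, counted from the reactant at its lowest located minimum, by 0.5 kcal/mol, which counts as about the same.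

That leaves the place where the step leads. The product is `[CH2:7]=[CH:6][C@H:1]([SiH2:8]C)c1cccc([N+](=O)[O-])c1`, with silicon on the benzylic carbon C1 and a vinyl group beside it.

The step shows a 5.5 kcal/mol reaction energy at B3LYP-D3(BJ)/def2-SVP in the gas phase, in electronic energy, between the minima at the two ends of the path.

The path ends with a 4.0 kcal/mol reaction energy at ωB97M-V/def2-TZVP//B3LYP-D3(BJ)/def2-SVP in the gas phase, in electronic energy, between the minima at the two ends of the path.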